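On seeing `[CH3:8][C@H:3]1N[C@H:6]1[C@H:5]1CO1` set beside `[CH2:8]=[CH:3]N[CH:6]=[C:5]1CO1` and `[H][H]`, the forecaster pictured a closed loop of reacting atoms through which dihydrogen leaves while the nitrogen ring opens. What do the drawings alone say? The reactant carries a methyl group on a three-membered ring with nitrogen, and that ring is joined to a three-membered ring with oxygen. H8 sits on the methyl carbon C8. H5 sits on C5, a carbon of the oxygen ring. To reach the products, C8-H8 breaks, C5-H5 breaks, and C3-C6 breaks, while H8-H5 forms. C8-C3 rises to a double bond, and C6-C5 rises to a double bond as well. The nitrogen ends up between two alkene carbons.

How high would the climb be? The forecaster reasoned that such a loss of dihydrogen should be costly, since two bonds from carbon to hydrogen and one between carbons would be weakened at once. It reasoned that the new bonds would repay this only toward the end. The forecaster thought that opening the nitrogen ring should bring relief, and that the nitrogen lone pair could support the developing enamine at C3. Against this, the forecaster judged that a double bond at a carbon of the oxygen ring would be unfavourable, and that H5 would have poor freedom to move. The barrier was therefore expected to lie above those of ordinary polar reactions but below those of unassisted hydrocarbon cases.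

What would the saddle point look like? The forecaster expected C3-C6 to be stretched but still present. The two hydrogens were expected to be close already, since the forecaster pictured their bond growing in concert with the rest. The forecaster judged that breaking and making would be balanced, so it guessed a central transition state.

Now to what has to be known, beginning with geometry. At the saddle point the reacting atoms form a ring of six atoms, and the path runs in one stage. How long is the bond between the carbons of the nitrogen ring in the starting structure? The optimised minimum has C3-C6 measuring 1.49 Å at the reactant end of the path. At the top of the path the calculation finds C3-C6 measuring 2.03 Å at the transition state. On that distance, the forecast of 2.15 Å for C3-C6 is 0.12 Å longer than the calculated value and counts as a hit. How close have the two hydrogens come? In free dihydrogen the reference is H8-H5 measuring 0.76 Å at the product end of the path, and the saddle point shows H8-H5 measuring 0.93 Å at the transition state. The forecast of 0.95 Å for H8-H5 is 0.02 Å longer than the calculated value and counts as a hit. The two bonds from carbon to hydrogen can be asked about next: the same structure has C8-H8 measuring 1.58 Å and C5-H5 measuring 1.54 Å, and along the path C8-H8 and C5-H5 change together.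

Before any energy is quoted, its convention must be fixed: barriers are counted from the minimum at the reactant end of the path; unless something else is named they are given in electronic energy, in the gas phase, at ωB97M-V/def2-TZVP//B3LYP-D3(BJ)/def2-SVP. The computed climb is a barrier in electronic energy above the minimum at the reactant end of the path at ωB97M-V/def2-TZVP//B3LYP-D3(BJ)/def2-SVP in the gas phase that comes to 88.5 kcal/mol. As for that height, the blind forecast of 58.0 kcal/mol for the barrier in electronic energy above the minimum at the reactant end of the path at ωB97M-V/def2-TZVP//B3LYP-D3(BJ)/def2-SVP in the gas phase lies 30.5 kcal/mol under the calculated value. The other end of the path answers with a 37.7 kcal/mol reaction energy in electronic energy between the minima at the two ends of the path at ωB97M-V/def2-TZVP//B3LYP-D3(BJ)/def2-SVP in the gas phase.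

Lengths alone leave open how far each bond has changed, and for that a definition is needed: the bond orders are of Wiberg's kind, in the IAO basis and the charges are IAO charges, at B3LYP-D3(BJ)/def2-SVP. For the three breaking bonds, at the transition state, C8-H8, C3-C6 and C5-H5 are about equally far along. For the new bond, H8-H5 stands at 55% of its change in bond order at the transition state. Across the set, on average the four forming and breaking bonds stand at 62% of their change in bond order. Where on the path does that put the saddle point? The blind forecast that the transition state would be central does not hold: the saddle point is late.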